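Let us begin with what hangs on the reacting atoms in `Br/[CH:3]=[CH:4]/[CH:5]=[CH2:2].C[C:9](C)=[CH:6]C=O>>C[C:9]1(C)[C@@H:3](Br)[CH:4]=[CH:5][CH2:2][C@@H:6]1C=O`. C3 carries the bromine, and the far end of the four-carbon chain, C2, is a bare methylene. On the other partner C9 bears two methyl groups, while C6 bears one hydrogen and the formyl group. C2-C6 forms and C3-C9 forms, so a six-membered ring closes. Ticking off the rest on the board, C5-C4 rises to a double bond, C2-C5 drops to a single bond, C4-C3 drops to a single bond and C6-C9 drops to a single bond. The step drawn here, read from left to right, is a Diels-Alder reaction. The path we follow is the exo one, s-cis at the carbonyl group, with six reacting atoms in its ring.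

What might we anticipate from the drawing alone? The forecaster judged the activation weak on both partners. It reasoned that the bromine would be at best a mild donor and a withdrawer through induction. The forecaster thought that the two methyl groups on C9 would dilute the effect of the aldehyde. The forecaster expected C3-C9 to set the height of the barrier, because that bond joins a bromine-bearing carbon to a carbon that becomes quaternary. The trisubstituted alkene would also have to distort at a cost. For the overall energy, the forecaster reasoned that trading two pi bonds for two sigma bonds should release energy. It expected the new quaternary centre beside the bromine-bearing carbon to take back part of that release. The lost conjugation at the aldehyde and at the bromine should take back some more. The forecaster expected a net release somewhat smaller than in a case free of those burdens.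

Now we want a number, and a number needs a convention: unless something else is named, barriers are counted from the separated molecules and given in electronic energy, in the gas phase, at ωB97M-V/def2-TZVP//B3LYP-D3(BJ)/def2-SVP. For the climb itself, the calculation finds a 21.6 kcal/mol barrier in electronic energy above the separated molecules at ωB97M-V/def2-TZVP//B3LYP-D3(BJ)/def2-SVP in the gas phase. Concerning its height, the blind forecast of 28.0 kcal/mol for the barrier in electronic energy above the separated molecules at ωB97M-V/def2-TZVP//B3LYP-D3(BJ)/def2-SVP in the gas phase was 6.4 kcal/mol too high.

Where do we start counting? Now we move the zero to the complex of the two partners, where we meet a 24.7 kcal/mol barrier in electronic energy above the complex of the two partners at ωB97M-V/def2-TZVP//B3LYP-D3(BJ)/def2-SVP in the gas phase. How far apart do the two zeros lie at the method of the geometry? Counted from the complex of the two partners the barrier in electronic energy at B3LYP-D3(BJ)/def2-SVP in the gas phase is 4.8 kcal/mol higher than counted from the separated molecules. Keep basis-set superposition in mind: with a double-zeta basis, partners that sit close use each other's basis functions, so the complex and the saddle point both come out a few kcal/mol too low relative to the separated molecules.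

Next we keep the structures and change the method. Level after level on the same structures (the saddle point and the minima on both sides, from B3LYP-D3(BJ)/def2-SVP), the barrier in electronic energy above the separated molecules in the gas phase reads 15.6 kcal/mol at B3LYP-D3(BJ)/def2-SVP, 17.7 kcal/mol at M06-2X/6-31G(d), 14.1 kcal/mol at PBE0-D3(BJ)/def2-SVP and 21.6 kcal/mol at ωB97M-V/def2-TZVP. Set against B3LYP-D3(BJ)/def2-SVP, M06-2X/6-31G(d)//B3LYP-D3(BJ)/def2-SVP raises the barrier, counted from the separated molecules, by 2.1 kcal/mol; both barriers are in electronic energy in the gas phase. Set against B3LYP-D3(BJ)/def2-SVP, PBE0-D3(BJ)/def2-SVP//B3LYP-D3(BJ)/def2-SVP lowers the barrier, counted from the separated molecules, by 1.5 kcal/mol; both barriers are in electronic energy in the gas phase.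

The continuum models come last. At B3LYP-D3(BJ)/def2-SVP, in electronic energy, a conductor-like polarizable continuum model of acetonitrile in place of the gas phase raises the barrier, counted from the separated molecules, by 1.2 kcal/mol, while at B3LYP-D3(BJ)/def2-SVP, in electronic energy, the SMD (solvation model based on density) continuum model of acetonitrile in place of the gas phase raises the barrier, counted from the separated molecules, by 1.1 kcal/mol. At B3LYP-D3(BJ)/def2-SVP, in electronic energy, a conductor-like polarizable continuum model of toluene in place of the gas phase moves the barrier, counted from the separated molecules, by 0.7 kcal/mol: the two values count as about the same. At B3LYP-D3(BJ)/def2-SVP, in electronic energy, the SMD (solvation model based on density) continuum model of toluene in place of the gas phase raises the barrier, counted from the separated molecules, by 1.1 kcal/mol.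

Where does the step lead? We arrive at a -33.8 kcal/mol reaction energy in electronic energy between the minima at the two ends of the path at ωB97M-V/def2-TZVP//B3LYP-D3(BJ)/def2-SVP in the gas phase. We also note a -27.5 kcal/mol reaction energy in electronic energy between the minima at the two ends of the path at B3LYP-D3(BJ)/def2-SVP in the gas phase. The calculation adds a -44.5 kcal/mol reaction energy in electronic energy between the separate, relaxed molecules of the two sides at ωB97M-V/def2-TZVP//B3LYP-D3(BJ)/def2-SVP in the gas phase. The blind forecast of -28.0 kcal/mol for the reaction energy in electronic energy between the separate, relaxed molecules of the two sides at ωB97M-V/def2-TZVP//B3LYP-D3(BJ)/def2-SVP in the gas phase was 16.5 kcal/mol too high.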